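Let us start with what is drawn on the board. The reactant is `C[c:3]1[n:7][n:8][c:5](N)[nH]1`, a five-membered ring of two carbons and three nitrogens. C3 carries the methyl group and C5 carries the amino group. Between these two carbons sits the ring nitrogen that bears a hydrogen, and on the other side of the ring each carbon is joined to one of the two neighbouring nitrogens: C3 to N7, C5 to N8. The product is `C[C:3]12[N:7]=[N:8][C:5]1(N)N2`. Across the ring, C5-C3 forms. That closes a ring of three atoms out of C3, C5 and the nitrogen with the hydrogen, and it leaves a ring of four atoms out of C3, C5, N8 and N7. In the drawing, C5-N8 drops to a single bond, C3-N7 drops to a single bond, and N8-N7 rises to a double bond.

What would one expect from these structures alone? The forecaster reasoned that the product gives up the stabilization of the five-membered ring and forces two trigonal carbons into tetrahedral bridgeheads of a small fused bicycle. The forecaster held that neither the methyl group nor the amino group could relieve this. It reasoned that the product should therefore sit high in energy, so the transition state should come late and look like the product. The forecaster pictured one single motion, so the path should run in one stage with no intermediate. The barrier was expected to be very large.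

Now we walk along the path, and we need two conventions. On the energies, unless something else is named, an energy here is an electronic energy at B3LYP-D3(BJ)/def2-SVP in the gas phase, and a barrier is counted from the minimum at the reactant end of the path. On the bonds, the bond orders are of Wiberg's kind, in the IAO basis.

The thing to watch is the distance between the two carbons across the ring. On the way up, 27% into the stretch of the path in which the bonds change, the electronic energy at B3LYP-D3(BJ)/def2-SVP in the gas phase stands at 105.6 kcal/mol above the minimum at the reactant end of the path; C5-C3 is 1.79 Å long (bond order 0.32). Where is the top? The calculation puts it like this: the transition state lies at 43% of the stretch of the path in which the bonds change. On the position, then: the blind forecast that the transition state would be late does not hold: judged by how far the bond changes have come, the transition state is central.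

How high is that top? The calculation gives a 107.6 kcal/mol barrier in electronic energy above the minimum at the reactant end of the path at B3LYP-D3(BJ)/def2-SVP in the gas phase. On the same geometries, the second method gives a 104.3 kcal/mol barrier in electronic energy above the minimum at the reactant end of the path at ωB97M-V/def2-TZVP//B3LYP-D3(BJ)/def2-SVP in the gas phase. On the height: the blind forecast of 85.0 kcal/mol for the barrier in electronic energy above the minimum at the reactant end of the path at B3LYP-D3(BJ)/def2-SVP in the gas phase came out 22.6 kcal/mol too low.

Next we look at the product end, again at the two carbons. There, 99% into the stretch of the path in which the bonds change, the electronic energy at B3LYP-D3(BJ)/def2-SVP in the gas phase stands at 99.9 kcal/mol above the minimum at the reactant end of the path; C5-C3 is 1.53 Å long (bond order 0.87). What remains is the shape of the whole path: the blind forecast that the path would run in one stage holds: the path has a single stage.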